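`COC(=O)c1cccc([C:1]#[N+:2][S-:3])c1.Br[C:9]#[CH:4]`

A benzene ring sits on C1 and a bromine atom on C9 in the step drawn as `COC(=O)c1cccc([C:1]#[N+:2][S-:3])c1.Br[C:9]#[CH:4]>>COC(=O)c1cccc(-[c:1]2[n:2][s:3][cH:4][c:9]2Br)c1`. The step drawn here, read from left to right, is a 1,3-dipolar cycloaddition of a nitrile sulfide to an alkyne. The reactant `COC(=O)c1cccc([C:1]#[N+:2][S-:3])c1` is a methyl benzoate whose benzene ring carries C1 in the meta position to the methyl ester group: one ring carbon separates the two points of attachment. C1 is joined by a triple bond to N2, which bears a formal positive charge, and N2 is joined by a single bond to S3, which bears a formal negative charge and has no further substituent. The partner `[CH:4]#[C:9]Br` is an alkyne of two carbons: C9 bears the bromine atom, C4 bears one hydrogen atom, and a triple bond joins C9 and C4. The product `COC(=O)c1cccc(-[c:1]2[n:2][s:3][cH:4][c:9]2Br)c1` has no formal charges and contains a five-membered ring of one nitrogen, one sulfur and three carbons. In that ring, C1 bears the benzene ring and is bonded to N2 and C9, S3 lies between N2 and C4, C4 bears the hydrogen atom, and C9 bears the bromine atom. Two bonds are new on the product side: C1-C9 forms between the carbon bearing the benzene ring and the carbon bearing bromine, and S3-C4 forms between the sulfur and the carbon bearing hydrogen. No bond is drawn as broken. C1-N2 and C9-C4, each drawn triple on the reactant side, stand as ring bonds in the product. One set of geometries, optimised at B3LYP-D3(BJ)/def2-SVP, serves both levels; by reaction energy is meant the difference between the separate, relaxed molecules of the two sides; electronic energies in the gas phase are used throughout. From B3LYP-D3(BJ)/def2-SVP to B3LYP-D3(BJ)/def2-TZVP this step's reaction energy goes from -83.8 kcal/mol to -82.1 kcal/mol: the reaction energy shifts by +1.7 kcal/mol. Within the class, over 396 counted steps, the shift has its median at +3.0 kcal/mol; +1.8 kcal/mol to +4.3 kcal/mol holds eight of ten; among those counted, this step lies under that span. With a further step of this class in hand, add 3.0 kcal/mol to its reaction energy at B3LYP-D3(BJ)/def2-SVP to estimate the one at B3LYP-D3(BJ)/def2-TZVP, usually to within 1.3 kcal/mol, that span's farthest reach from its median; the margin tells how well the one level can stand in for the other in this class, not how accurate either is. For this step the rule yields -83.8 kcal/mol plus 3.0 kcal/mol, that is -80.8 kcal/mol, where B3LYP-D3(BJ)/def2-TZVP gives -82.1 kcal/mol; the two values lie 1.3 kcal/mol apart, inside the margin; since the margin is the span's longer side, a step beyond the end nearer the median can still lie inside it.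

How often such an estimate holds was counted on some computed cases of the class; for further cases it may hold less often.

On the same geometries the more reliable ωB97M-V/def2-TZVP gives this step a reaction energy of -91.0 kcal/mol.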